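`C[CH:4]=[N+:3]=[N-:8].c1cncc(C[C:7]#[CH:6])c1>>C[C@@H:4]1[N:3]=[N:8][CH:6]=[C:7]1Cc1cccnc1`

`[CH2:4]=[N+:3]=[N-:8].c1cncc(C[C:7]#[CH:6])c1>>c1cncc(C[C:7]2=[CH:6][N:8]=[N:3][CH2:4]2)c1`

One class holds both reactions shown: taken from left to right as drawn, either one is a 1,3-dipolar cycloaddition of a diazo compound to an alkyne.

Same in the methyl member and the hydrogen member: the alkyne on the left-hand side, a terminal triple bond C7-C6 with C7 joined through a methylene link to a pyridine ring. Beside it on the left stands a diazo compound, the chain C4, N3, N8, with a formal plus on N3 and a formal minus on N8. The right-hand side is one molecule, neutral as drawn, with a five-membered ring of C4, N3, N8, C6 and C7. New on the right, for both members: C4-C7 and N8-C6, two new bonds. No bond is gone outright: every atom keeps its neighbours from the left. C4-N3 drops to a single bond. C7-C6 drops to a double bond. The one change between the members is the group on C4, itself an atom whose bonds change. In the methyl member the methyl group sits on C4 on both sides: on the diazo carbon on the left, on the ring carbon bonded to C7 and N3 on the right. In the hydrogen member a hydrogen atom takes that place.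

For both members the reaction energy is taken between the separate, relaxed molecules of the two sides, right-hand side less left-hand side; lower means further towards the negative; at 1.0 kcal/mol or less apart, two reaction energies are too close to call; reactants and products keep the structures optimised at B3LYP-D3(BJ)/def2-SVP, at whichever level their energy is computed; only the level changes; the reaction energies stay electronic and in the gas phase.

At B3LYP/def2-SVP the reaction energy of the methyl member is -49.9 kcal/mol and that of the hydrogen member -50.1 kcal/mol, 0.2 kcal/mol from each other: no lower member is named.

At B3LYP-D3(BJ)/def2-SVP the methyl member shows a reaction energy of -57.2 kcal/mol, the hydrogen member one of -55.7 kcal/mol: the methyl member is lower in reaction energy by 1.5 kcal/mol.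

The difference, the hydrogen member's reaction energy less the methyl member's, is itself a reaction energy: that of a formal exchange, the hydrogen member's reaction run forwards and the methyl member's run backwards.

From B3LYP/def2-SVP to B3LYP-D3(BJ)/def2-SVP, -7.3 kcal/mol is the shift of the methyl member's reaction energy and -5.6 kcal/mol that of the hydrogen member's; the difference was -0.2 kcal/mol and becomes +1.5 kcal/mol: a change of 1.7 kcal/mol.

For 329 pairs from 315 reactions of the class, the median sizes are 6.8 kcal/mol for the shift of a reaction energy and 0.7 kcal/mol for the change of a difference; in eight pairs out of ten the change stays at 1.7 kcal/mol or less; ranking is possible at B3LYP/def2-SVP for 241 pairs: at B3LYP-D3(BJ)/def2-SVP the ranking comes out the same in 218, opposite in 5, too close to call in 18; this pair was itself counted.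

For a pair of the class that was not counted, the difference at B3LYP/def2-SVP serves as the estimate at B3LYP-D3(BJ)/def2-SVP, to within 1.7 kcal/mol eight times out of ten; in 218 of the 241 ranked pairs the lower member stays the same; the 0.7 kcal/mol of a difference compares with 6.8 kcal/mol for a reaction energy on its own: at least double; agreement between the two settings is counted; the accuracy of either level is a separate matter.

This pair: a change of 1.7 kcal/mol in the difference, within the 1.7 kcal/mol that covers eight pairs in ten; the call is too close at B3LYP/def2-SVP; at B3LYP-D3(BJ)/def2-SVP the lower reaction energy belongs to the methyl member.

How often such an estimate holds was counted on some computed cases of the class; for further cases it may hold less often.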